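The bonds that have to be made in `COC[C:7]#[N+:6][S-:9].FC(F)(F)Oc1ccc([C:5]#[N:3])cc1>>COC[c:7]1[n:6][s:9][c:5](-c2ccc(OC(F)(F)F)cc2)[n:3]1` are C7-N3 and S9-C5. As drawn, from left to right, this step is a 1,3-dipolar cycloaddition of a nitrile sulfide to a cyano group. The nitrile sulfide `COC[C:7]#[N+:6][S-:9]` holds its reacting atoms in a chain of three, C7, N6 and S9. C7 is joined to N6 by a triple bond, N6 bears the formal positive charge, and S9, bound to N6 alone, bears the formal negative charge. Beyond the chain, C7 carries a methoxymethyl group, attached through its methylene carbon. The nitrile `FC(F)(F)Oc1ccc([C:5]#[N:3])cc1` has C5 joined to the terminal N3 by a triple bond, with no formal charge on either atom. C5 is bound to a benzene ring, and the ring carbon para to C5 carries a trifluoromethoxy group. The two new bonds link the ends of the chain to the two atoms of the cyano group and close a five-membered ring of C7, N6, S9, C5 and N3, uncharged as drawn. C7-N6 and N3-C5, triple bonds in the reactants, are drawn as ring bonds in the product. In that ring C7 bears the methoxymethyl group, C5 bears the substituted benzene ring, and S9, N6 and N3 are bonded to ring atoms alone. On geometries from B3LYP-D3(BJ)/def2-SVP throughout: electronic energies in the gas phase, with barriers from the separated molecules. This step's barrier reads 8.3 kcal/mol at M06-2X/def2-TZVP and 6.4 kcal/mol at ωB97M-V/def2-TZVP, a move by -1.9 kcal/mol. The median move among 38 steps of its class computed alike is -1.7 kcal/mol; eight of ten are found in the span from -1.9 kcal/mol to -0.9 kcal/mol: this step lies at the lower edge of that span. The ωB97M-V/def2-TZVP barrier of a next step computed alike is estimated from its M06-2X/def2-TZVP barrier by adding the class's median, and 0.8 kcal/mol is the allowance: in the class itself that held for eight of ten or more of the steps. Taken as it is, this step's barrier at M06-2X/def2-TZVP misses the one at ωB97M-V/def2-TZVP by 1.9 kcal/mol; counting the median in, the sum is 6.6 kcal/mol, the distance 0.2 kcal/mol: within the allowance. This step is not among the 38 steps counted.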